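Two bonds have to be broken in `COc1ccccc1[C:8]1=[CH:5][C@@H:6](C)[N:3]=[N:7][CH2:4]1>>COc1ccccc1[C:8](/[CH:5]=[CH:6]/C)=[CH2:4].[N:3]#[N:7]`: C6-N3 and C4-N7, the two carbon-nitrogen bonds of the ring. As drawn, from left to right, this step is a retro-Diels-Alder loss of dinitrogen from a 3,6-dihydropyridazine to a diene. The reactant `COc1ccccc1[C:8]1=[CH:5][C@@H:6](C)[N:3]=[N:7][CH2:4]1` is a six-membered ring of four carbon and two nitrogen atoms, running C8, C5, C6, N3, N7, C4 and back to C8. The adjacent nitrogen atoms N3 and N7 are joined by a double bond, and the ring's other double bond joins C8 and C5. The two carbon atoms bonded to nitrogen carry different groups. C6 is a stereocentre and bears a methyl group and one hydrogen, whereas C4 is a methylene group with two hydrogens. C5 bears one hydrogen and links C8 to C6. C8 carries no hydrogen: its substituent outside the ring is a phenyl ring with a methoxy group in the ortho position. The departing fragment is dinitrogen, `[N:3]#[N:7]`, built from N3 and N7. The N7-N3 bond rises to a triple bond. The remaining carbon chain is the open diene `[CH2:4]=[C:8](/[CH:5]=[CH:6]/C)c1ccccc1OC`. In it C6-C5 rises to a double bond, C8-C4 rises to a double bond, and C5-C8 drops to a single bond. C4 is now a methylene end on C8, which keeps the aryl group. C6 keeps its methyl group and is no longer a stereocentre, and the C6-C5 double bond is drawn trans. The methoxy group and the aryl ring take part in none of these changes. Geometries from B3LYP-D3(BJ)/def2-SVP; on them electronic energies in the gas phase, barriers from the reactant at its lowest located minimum. This step's barrier is 10.9 kcal/mol at B3LYP/def2-SVP and 10.9 kcal/mol at B3LYP-D3(BJ)/def2-SVP: it moves by 0.0 kcal/mol. Eight of ten of the 326 steps of its class computed alike show a move between -0.8 kcal/mol and +0.4 kcal/mol, with a median of -0.2 kcal/mol: this step lies inside that span. The class's median move, -0.2 kcal/mol, is small: what counts on a next step of this class computed alike is the allowance: the barrier at B3LYP/def2-SVP with the median added came within 0.6 kcal/mol of the barrier at B3LYP-D3(BJ)/def2-SVP in eight of ten or more of these steps. On this step itself 10.9 kcal/mol with the median added gives 10.7 kcal/mol, 0.2 kcal/mol from the 10.9 kcal/mol at B3LYP-D3(BJ)/def2-SVP: within that allowance.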